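Take nothing on trust, and start with what the drawing itself shows. The step is drawn as `O=[C:9]=[C:3](F)F.COC[C:5]#[CH:1]>>COC[C:5]1=[CH:1][C:3](F)(F)[C:9]1=O`. On one side, C3 carries two fluorine atoms and is doubly bonded to C9, which carries the oxygen. On the other side, C1 carries a hydrogen, and C5 carries a methylene group with a methoxy group on it. Two bonds must form, C3-C1 and C9-C5. C3-C9 drops to a single bond, and C5-C1 goes from triple to double. The drawn product holds a four-membered ring of C1, C3, C9 and C5. The step drawn here, read from left to right, is a [2+2] cycloaddition of a ketene with an alkyne to a cyclobutenone.

The saddle point and the minima on both sides were optimised at B3LYP-D3(BJ)/def2-SVP, and every other level below is a single point on those geometries. What has to be known? How high is the barrier, and what does each level give for it? Unless the sentence names something else, read every energy as electronic energy at B3LYP-D3(BJ)/def2-SVP in the gas phase and every barrier as measured from the separated molecules. The optimised structures carry a barrier of 3.6 kcal/mol at B3LYP-D3(BJ)/def2-SVP in the gas phase, in electronic energy, above the separated molecules.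

What does a change of basis set alone give on those structures? On those geometries, the answer is a barrier of 1.7 kcal/mol at B3LYP-D3(BJ)/6-31G(d)//B3LYP-D3(BJ)/def2-SVP in the gas phase, in electronic energy, above the separated molecules. Counted from the complex, the figure is a barrier of 6.4 kcal/mol at B3LYP-D3(BJ)/6-31G(d)//B3LYP-D3(BJ)/def2-SVP in the gas phase, in electronic energy, above the complex of the two partners. Keep basis-set superposition in mind: with a double-zeta basis, partners that sit close use each other's basis functions, so the complex and the saddle point both come out a few kcal/mol too low relative to the separated molecules.

And what does a change of functional give, with the original basis set kept? On the same geometries, the answer is a barrier of 1.7 kcal/mol at PBE0-D3(BJ)/def2-SVP//B3LYP-D3(BJ)/def2-SVP in the gas phase, in electronic energy, above the separated molecules. From the complex, the calculation has a barrier of 5.7 kcal/mol at PBE0-D3(BJ)/def2-SVP//B3LYP-D3(BJ)/def2-SVP in the gas phase, in electronic energy, above the complex of the two partners.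

How much energy separates the two ends of the step? The optimised structures yield a -74.5 kcal/mol reaction energy at B3LYP-D3(BJ)/def2-SVP in the gas phase, in electronic energy, between the separate, relaxed molecules of the two sides. The change of basis set gives a -76.6 kcal/mol reaction energy at B3LYP-D3(BJ)/6-31G(d)//B3LYP-D3(BJ)/def2-SVP in the gas phase, in electronic energy, between the separate, relaxed molecules of the two sides. The change of functional gives a -84.0 kcal/mol reaction energy at PBE0-D3(BJ)/def2-SVP//B3LYP-D3(BJ)/def2-SVP in the gas phase, in electronic energy, between the separate, relaxed molecules of the two sides.

One question remains: how large is each shift in the barrier? For the basis set, set against B3LYP-D3(BJ)/def2-SVP, B3LYP-D3(BJ)/6-31G(d)//B3LYP-D3(BJ)/def2-SVP lowers the barrier, counted from the separated molecules, by 1.9 kcal/mol; both barriers are in electronic energy in the gas phase. For the functional, set against B3LYP-D3(BJ)/def2-SVP, PBE0-D3(BJ)/def2-SVP//B3LYP-D3(BJ)/def2-SVP lowers the barrier, counted from the separated molecules, by 1.9 kcal/mol; both barriers are in electronic energy in the gas phase.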